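What does the transition state of this step look like, and how high does it stand?

Let us begin with what the forecaster had in hand and what it lacked: it saw the structures, the bonds that change and the question, and it saw no number of the calculation. Here is the step as drawn: `[CH2:8]=[S+:4][O-:5].O=C/[CH:9]=[CH:1]/c1ccco1>>O=C[C@@H:9]1[O:5][S:4][CH2:8][C@H:1]1c1ccco1`. The step drawn here, read from left to right, is a 1,3-dipolar cycloaddition of a sulfine (a thiocarbonyl oxide) to an alkene. Partner A is `[CH2:8]=[S+:4][O-:5]`, which bears S4, O5 and C8, and partner B is `O=C/[CH:9]=[CH:1]/c1ccco1`, which bears C1 and C9.

Read the drawing slowly. In partner A the sulfur S4 is the middle atom, joined to the carbon end C8 and the oxygen end O5. In partner B the double bond runs between C1, which carries the furan ring, and C9, which carries the formyl group. Two bonds form, C8-C1 and O5-C9, and they close a five-membered ring that holds S4 and O5 as neighbours.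

With only that to go on, the forecaster reasoned that two new sigma bonds with none broken should make the step strongly exothermic. From this it concluded that the transition state should come early on the path. The forecaster judged sulfines to be reactive dipoles. It expected a small orbital gap to an electron-poor alkene to keep the barrier down. The forecaster pictured C8 as the nucleophilic end of the dipole and C1 as the electrophilic end of the alkene. It reasoned that the oxygen end would be poorer at bond formation. From this it expected C8-C1 to be the shorter of the two contacts at the transition state and O5-C9 to be the longer.

Now for the energy. Barriers are counted from the separated molecules; unless something else is named they are given in electronic energy, in the gas phase, at ωB97M-V/def2-TZVP//B3LYP-D3(BJ)/def2-SVP. To reach the saddle point each partner must be bent out of its relaxed shape, and the two bent partners then interact. The 15.9 kcal/mol of electronic energy to distort partner A, the 11.0 kcal/mol of electronic energy to distort partner B and the electronic interaction energy of -13.1 kcal/mol between them add up to the barrier of 13.8 kcal/mol in electronic energy above the separated molecules at B3LYP-D3(BJ)/def2-SVP in the gas phase. How high, then? The calculation arrives at a barrier in electronic energy above the separated molecules at ωB97M-V/def2-TZVP//B3LYP-D3(BJ)/def2-SVP in the gas phase that comes to 24.0 kcal/mol. The blind forecast of 14.5 kcal/mol for the barrier in electronic energy above the separated molecules at ωB97M-V/def2-TZVP//B3LYP-D3(BJ)/def2-SVP in the gas phase was 9.5 kcal/mol too low. For the step from end to end there is a reaction energy in electronic energy between the separate, relaxed molecules of the two sides at ωB97M-V/def2-TZVP//B3LYP-D3(BJ)/def2-SVP in the gas phase that comes to -29.0 kcal/mol.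

Now the shape you asked about. The saddle point studied here is the endo one, with the formyl group s-trans to the reacting double bond beside it, and its reacting atoms form a ring of five atoms. Take the new carbon-carbon contact: the optimised structure has C8-C1 at 2.17 Å at the transition state. The forecast of 2.22 Å for C8-C1 was 0.05 Å too long, which counts as a hit. On the oxygen side stands O5-C9 at 2.13 Å. The forecast of 2.55 Å for O5-C9 was 0.42 Å too long. The path ends with C8-C1 at 1.55 Å at the product end of the path and O5-C9 at 1.41 Å.

One more convention is needed for the last question: by bond order is meant the Wiberg bond order in the IAO basis, by charge the IAO charge, at B3LYP-D3(BJ)/def2-SVP. How far have the two forming bonds come at the transition state? The computed structure has C8-C1 with a bond order of 0.41 at the transition state and O5-C9 with a bond order of 0.32. C8-C1 stands at 42% of its change in bond order, and O5-C9 stands at 32% of its change in bond order. Between the two bonds the calculation has a synchronicity of 0.87 at the transition state. On average the two forming bonds stand at 37% of their change in bond order at the transition state. The blind forecast that the transition state would be early holds: the saddle point is early.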